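Which computed quantity changes from member to member along with the barrier when one group on an aldehyde is varied eight times? The 4-fluorophenyl member serves as the model for the whole series: `Cl/[CH:6]=[CH:9]/[CH:1]=[CH2:4].Fc1ccc(C[CH:8]=[O:7])cc1>>Fc1ccc(C[C@@H:8]2[CH2:4][CH:1]=[CH:9][C@H:6](Cl)[O:7]2)cc1`. All eight members share the diene `Cl/[CH:6]=[CH:9]/[CH:1]=[CH2:4]`, whose methylene end is C4 and whose other end, C6, bears the chlorine. Each aldehyde brings its carbonyl carbon C8 and its oxygen O7, and the labels carry over from member to member. Two bonds form, C4-C8 and C6-O7, and the reacting atoms make a ring of six atoms at the transition state. As drawn, C4-C1 drops to a single bond, C9-C6 drops to a single bond, C8-O7 drops to a single bond, and C1-C9 rises to a double bond. The chlorine stays on C6, which ends up bonded to O7.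

What differs between the members lies outside that ring. Every aldehyde has one methylene carbon on C8, and the varied group stands on this carbon, as in `[O:7]=[CH:8]CF` and `CN(C)C(=O)C[CH:8]=[O:7]`. The reacting atom C8 and the varied group are therefore separated by one carbon in all eight. The members fall into three groups as drawn. Four carry a halogenated phenyl ring: 4-fluorophenyl, 3-fluorophenyl, pentafluorophenyl and 4-bromophenyl. Two carry a ring with a heteroatom in it: the 4-pyridyl member has a ring nitrogen in `O=CCc1ccncc1`, and the 2-furyl member has a ring oxygen in `O=CCc1ccco1`. The last two are ringless: the fluoro member has a single fluorine on the methylene carbon, and the dimethylcarbamoyl member has the dimethylamide group there, with a second carbonyl group in the molecule.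

Three questions stand open. How high are the barriers? Does the reaction energy go along with them? And what do the transition states look like from member to member?

The setting, unless another is named: electronic energy, ωB97M-V/def2-TZVP//B3LYP-D3(BJ)/def2-SVP, the gas phase, with a barrier measured from the separated molecules. Among the fluorinated phenyl rings, the barrier in electronic energy above the separated molecules at ωB97M-V/def2-TZVP//B3LYP-D3(BJ)/def2-SVP in the gas phase for the 4-fluorophenyl member, 22.5 kcal/mol, and that for the pentafluorophenyl member, 22.6 kcal/mol, are about the same. Beside these stands a barrier for the 3-fluorophenyl member of 22.5 kcal/mol in electronic energy above the separated molecules at ωB97M-V/def2-TZVP//B3LYP-D3(BJ)/def2-SVP in the gas phase. For the bromine-bearing ring and the ring with nitrogen, the barrier in electronic energy above the separated molecules at ωB97M-V/def2-TZVP//B3LYP-D3(BJ)/def2-SVP in the gas phase for the 4-pyridyl member, 21.9 kcal/mol, and that for the 4-bromophenyl member, 21.8 kcal/mol, are about the same. The ring with oxygen has a barrier for the 2-furyl member of 22.0 kcal/mol in electronic energy above the separated molecules at ωB97M-V/def2-TZVP//B3LYP-D3(BJ)/def2-SVP in the gas phase. The ringless pair comes next: the barrier in electronic energy above the separated molecules at ωB97M-V/def2-TZVP//B3LYP-D3(BJ)/def2-SVP in the gas phase for the dimethylcarbamoyl member, 23.5 kcal/mol, is higher than that for the fluoro member, 21.2 kcal/mol. Over all eight, the calculation finds a range of 2.3 kcal/mol between the lowest and the highest value of the barrier in electronic energy above the separated molecules at ωB97M-V/def2-TZVP//B3LYP-D3(BJ)/def2-SVP in the gas phase in the series. Beside it stands a range of 2.9 kcal/mol between the lowest and the highest value of the barrier in electronic energy above the separated molecules at B3LYP-D3(BJ)/def2-SVP in the gas phase in the series.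

Now the reaction energies, group by group. Two of the phenyl members have a reaction energy for the 4-fluorophenyl member of -31.2 kcal/mol in electronic energy between the separate, relaxed molecules of the two sides at ωB97M-V/def2-TZVP//B3LYP-D3(BJ)/def2-SVP in the gas phase and a reaction energy for the pentafluorophenyl member of -31.4 kcal/mol in electronic energy between the separate, relaxed molecules of the two sides at ωB97M-V/def2-TZVP//B3LYP-D3(BJ)/def2-SVP in the gas phase. The remaining two phenyl members have a reaction energy for the 3-fluorophenyl member of -31.4 kcal/mol in electronic energy between the separate, relaxed molecules of the two sides at ωB97M-V/def2-TZVP//B3LYP-D3(BJ)/def2-SVP in the gas phase and a reaction energy for the 4-bromophenyl member of -30.0 kcal/mol in electronic energy between the separate, relaxed molecules of the two sides at ωB97M-V/def2-TZVP//B3LYP-D3(BJ)/def2-SVP in the gas phase. The rings with a heteroatom have a reaction energy for the 4-pyridyl member of -30.2 kcal/mol in electronic energy between the separate, relaxed molecules of the two sides at ωB97M-V/def2-TZVP//B3LYP-D3(BJ)/def2-SVP in the gas phase and a reaction energy for the 2-furyl member of -32.3 kcal/mol in electronic energy between the separate, relaxed molecules of the two sides at ωB97M-V/def2-TZVP//B3LYP-D3(BJ)/def2-SVP in the gas phase. The ringless pair has a reaction energy for the fluoro member of -33.0 kcal/mol in electronic energy between the separate, relaxed molecules of the two sides at ωB97M-V/def2-TZVP//B3LYP-D3(BJ)/def2-SVP in the gas phase and a reaction energy for the dimethylcarbamoyl member of -32.8 kcal/mol in electronic energy between the separate, relaxed molecules of the two sides at ωB97M-V/def2-TZVP//B3LYP-D3(BJ)/def2-SVP in the gas phase. Across the series the barrier in electronic energy above the separated molecules at ωB97M-V/def2-TZVP//B3LYP-D3(BJ)/def2-SVP in the gas phase shows no usable straight-line relation with the reaction energy in electronic energy between the separate, relaxed molecules of the two sides at ωB97M-V/def2-TZVP//B3LYP-D3(BJ)/def2-SVP in the gas phase.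

How far has each new bond come at the transition state? The bond orders are of Wiberg's kind, in the IAO basis and the charges are IAO charges, at B3LYP-D3(BJ)/def2-SVP. The transition state is early in all eight members. The optimised 4-fluorophenyl structure has 1.93 Å for C4-C8 and 2.15 Å for C6-O7 at the transition state of the 4-fluorophenyl member. Three other ring-bearing members have 1.93 Å for C4-C8 and 2.15 Å for C6-O7 at the transition state of the 3-fluorophenyl member, 1.93 Å for C4-C8 and 2.15 Å for C6-O7 at the transition state of the 2-furyl member and 1.93 Å for C4-C8 and 2.15 Å for C6-O7 at the transition state of the 4-pyridyl member. The bromine-bearing ring gives 1.93 Å for C4-C8 and 2.16 Å for C6-O7 at the transition state of the 4-bromophenyl member. The remaining saddle points have 1.96 Å for C4-C8 and 2.11 Å for C6-O7 at the transition state of the pentafluorophenyl member, 1.96 Å for C4-C8 and 2.12 Å for C6-O7 at the transition state of the fluoro member and 1.97 Å for C4-C8 and 2.10 Å for C6-O7 at the transition state of the dimethylcarbamoyl member. Which of the two new bonds has come further? At the transition state of the 4-bromophenyl member, C4-C8 is further along than C6-O7. C4-C8 is further along than C6-O7 at the transition state of the dimethylcarbamoyl member.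

The charges remain to be asked about, atom by atom, and C8 is the reacting atom bonded to the methylene carbon. One member from each group serves here: the structures have a charge of 0.17 e on C8 at the transition state of the 4-fluorophenyl member, a charge of 0.18 e on C8 at the transition state of the 2-furyl member and a charge of 0.18 e on C8 at the transition state of the dimethylcarbamoyl member. What does O7, the other atom of the aldehyde, carry? The same three members have a charge of -0.49 e on O7 at the transition state of the 4-fluorophenyl member, a charge of -0.48 e on O7 at the transition state of the 2-furyl member and a charge of -0.47 e on O7 at the transition state of the dimethylcarbamoyl member.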